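`C[S@:2](=[O:4])[S:6][CH2:3]C#N`

Notes for later on the sulfur step. Start with the drawing. S2 carries a methyl group, the doubly bonded oxygen O4 and S6. S6 has two neighbours, S2 and C3. C3 sits next to S6 and carries the cyano group and H3. The whole step as drawn: `C[S@:2](=[O:4])[S:6][CH2:3]C#N>>C[S:2][OH:4].N#C[CH:3]=[S:6]`.

As drawn, from left to right, this step is a syn elimination of a thiosulfinate over five centres, giving a thiocarbonyl compound and a sulfenic acid.

Now the bookkeeping from the drawing. Two bonds break, H3-C3 and S6-S2, and one forms, H3-O4. C3-S6 rises to a double bond and S2-O4 drops to a single bond. The methyl group stays on S2 and the cyano group stays on C3. S6-S2 is the only link between the two parts of the chain, so two molecules leave. S2 ends up with its methyl group and O4, and O4 holds the former H3: `C[S:2][OH:4]`. C3 ends up doubly bonded to S6: `N#C[CH:3]=[S:6]`. H3, O4, S2, S6 and C3 are the reacting atoms, and at the transition state they form a ring of five atoms.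

Conventions, so I can trust these notes later: unless something else is named, an energy here is an electronic energy at B3LYP-D3(BJ)/def2-SVP in the gas phase, and a barrier is counted from the minimum at the reactant end of the path. Also, the bond orders are of Wiberg's kind, in the IAO basis.

The atoms to watch are H3 between C3 and O4, and the pair S6 and S2: at 4% of the stretch of the path in which the bonds change the electronic energy at B3LYP-D3(BJ)/def2-SVP in the gas phase is 1.8 kcal/mol above the minimum at the reactant end of the path, with H3-O4 at 1.82 Å (bond order 0.08), H3-C3 at 1.12 Å (0.83), S6-S2 at 2.35 Å (0.68).

Where does the transition state lie? The transition state lies at 49% of the stretch of the path in which the bonds change.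

How high is the climb to that point? The path has a 12.9 kcal/mol barrier in electronic energy above the minimum at the reactant end of the path at B3LYP-D3(BJ)/def2-SVP in the gas phase. Beside it stands a 22.1 kcal/mol barrier in electronic energy above the minimum at the reactant end of the path at ωB97M-V/def2-TZVP//B3LYP-D3(BJ)/def2-SVP in the gas phase.

Do H3-C3 and H3-O4 change together or one after the other? Along the path H3-C3 and H3-O4 change together. For the record, H3-C3 is half changed at 46% of the stretch of the path in which the bonds change, and H3-O4 is half changed at 47% of that stretch.

At what point of the stretch does S6-S2 reach its midpoint? S6-S2 is half changed at 52% of that stretch.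

How far have the bond changes come at the transition state? Judged by how far the bond changes have come at the transition state, 53% on average (under 40% early, over 60% late), the transition state is central; the per cent of the stretch says where it lies on the way, which is another measure. The path runs in one stage.

Next, H3 and S6-S2 again: at 51% of the stretch of the path in which the bonds change the electronic energy at B3LYP-D3(BJ)/def2-SVP in the gas phase is 12.7 kcal/mol above the minimum at the reactant end of the path, with H3-O4 at 1.15 Å (bond order 0.53), H3-C3 at 1.47 Å (0.34), S6-S2 at 2.47 Å (0.50).

The point at 51% of that stretch is not the path's end: its energy stands 4.7 kcal/mol above the minimum at the product end of the path. The calculation gives a reaction energy in electronic energy between the minima at the two ends of the path at B3LYP-D3(BJ)/def2-SVP in the gas phase that comes to 8.0 kcal/mol. A basis as small as def2-SVP describes oxidised sulfur poorly. B3LYP-D3(BJ)/def2-SVP puts this step's reaction energy too low: on the same geometries ωB97M-V/def2-TZVP gives +20.1 kcal/mol.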